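The forecaster thought of the drawn step before anything else. The step is `COC[C@H]1C[C@H:9]1[OH:1]>>COC[C@H]1C[C:9]1=[O:1].[H][H]`. On the left stands a three-membered carbon ring. C9 in that ring carries H9 and the hydroxyl oxygen O1, and O1 carries H1. A neighbouring ring carbon bears a methoxymethyl group, whose atoms stay out of the bonds that change. On the right C9 is the carbonyl carbon of a ketone in the same ring, and H1 and H9 have left as a hydrogen molecule. Both departing hydrogens sit on adjacent atoms, so C9, O1, H1 and H9 are the atoms that must rearrange. C9-H9 and O1-H1 break, H9-H1 forms, and C9-O1 rises to a double bond.

The forecaster reasoned that this would be one concerted elimination through four centres. It argued that no charges would separate and that no radical would form. With no catalyst present, the whole cost would lie in the bonds themselves. The forecaster concluded that a strong carbon-hydrogen bond and a still stronger oxygen-hydrogen bond would have to break in one motion. It reasoned that the new hydrogen-hydrogen bond and the carbonyl pi bond would repay this only in part. The forecaster judged the methoxymethyl group too remote to give anything to the reacting centre or take anything from it. The ring was thought to matter more, since a trigonal carbon would want a wide angle that a three-membered ring could not give. The forecaster assumed that the carbon-hydrogen bond on the ring would be slightly stiffer than an ordinary secondary one. It concluded that both effects would push the barrier up relative to an open-chain secondary alcohol.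

For the transition state, the forecaster reasoned that four-centre eliminations of hydrogen should be product-like. The forecaster pictured a late transition state. H9 and H1 should by then stand close enough for their new bond to be largely made. O1-H1 should by then be clearly stretched.

The energies come in here. Unless something else is named, an energy here is an electronic energy at ωB97M-V/def2-TZVP on geometries from B3LYP-D3(BJ)/def2-SVP in the gas phase, and a barrier is counted from the minimum at the reactant end of the path. The step as a whole carries a reaction energy in electronic energy between the minima at the two ends of the path at ωB97M-V/def2-TZVP//B3LYP-D3(BJ)/def2-SVP in the gas phase that comes to 34.0 kcal/mol. For the passage over the transition state, the calculation gives a 98.0 kcal/mol barrier in electronic energy above the minimum at the reactant end of the path at ωB97M-V/def2-TZVP//B3LYP-D3(BJ)/def2-SVP in the gas phase. The blind forecast of 90.0 kcal/mol for the barrier in electronic energy above the minimum at the reactant end of the path at ωB97M-V/def2-TZVP//B3LYP-D3(BJ)/def2-SVP in the gas phase was 8.0 kcal/mol too low.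

The geometry begins with the new bond. The product molecule shows an H9-H1 distance of 0.76 Å at the product end of the path, and the optimised structure of the saddle region has an H9-H1 distance of 1.00 Å at the transition state. The forecast of 0.95 Å for H9-H1 was 0.05 Å too short, which counts as a hit. The hydroxyl group starts with an O1-H1 distance of 0.97 Å at the reactant end of the path and arrives at an O1-H1 distance of 1.41 Å at the transition state. The forecast of 1.35 Å for O1-H1 was 0.06 Å too short, which counts as a hit. On the carbon side, the computed path starts with a C9-H9 distance of 1.10 Å at the reactant end of the path and arrives at a C9-H9 distance of 1.46 Å at the transition state.

The electrons can be followed atom by atom. Bond orders are Wiberg bond orders in the IAO basis and charges are IAO charges, at B3LYP-D3(BJ)/def2-SVP. H9 carries 0.11 e on H9 at the reactant end of the path and then -0.04 e on H9 at the transition state. C9 has 0.08 e on C9 at the reactant end of the path and then 0.29 e on C9 at the transition state. O1 shows -0.52 e on O1 at the reactant end of the path and then -0.60 e on O1 at the transition state, while H1 has 0.34 e on H1 at the reactant end of the path and then 0.36 e on H1 at the transition state.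

Turning to the bonds, the structure has a bond order of 0.28 for H9-H1, a bond order of 0.37 for C9-H9 and a bond order of 0.17 for O1-H1. The bond that becomes the carbonyl has a bond order of 1.20 for C9-O1. The bond order of O1-H1 at the transition state, 0.17, is smaller than that of C9-H9, 0.37. Counted as progress toward the products, H9-H1 has covered 28% of the way to its product bond order at the transition state, C9-H9 has covered 61% of the way to its product bond order and O1-H1 has covered 82% of the way to its product bond order. By this measure, the new H9-H1 bond is less fully made than the forecaster expected. The three forming and breaking bonds have made 57% of their change in bond order on average, with a synchronicity of 0.75 at the transition state. The path runs in one stage. As to the position of the saddle point along that path, the blind forecast that the transition state would be late does not hold: this is a central transition state.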